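The 4-nitrophenyl member is `C[C:5](C)([C:7]#[CH:3])[O:8][S@@:1](=O)c1ccc([N+](=O)[O-])cc1>>C[C:5](C)=[C:7]=[CH:3][S:1](=O)(c1ccc([N+](=O)[O-])cc1)=[O:8]`, the methoxymethyl member `COC[S@@:1](=O)[O:8][C:5](C)(C)[C:7]#[CH:3]>>COC[S:1](=O)([CH:3]=[C:7]=[C:5](C)C)=[O:8]`.

The two reactions shown share their class: either one, taken from left to right as drawn, is a [2,3] rearrangement of a propargyl sulfinate to an allenyl sulfone.

Notes for later. Same in both members: the propargyl frame with its two methyl groups, and the sulfur atom S1, with the reacting atoms labelled alike. On the left-hand side, S1 bears one oxo oxygen, the varied group and O8. O8 links S1 to C5, C5 bears the two methyl groups and C7, and C7 is triple-bonded to C3, a terminal carbon with one hydrogen. On the right-hand side stands an allene running through C5, C7 and C3: the methyl groups are on C5, the hydrogen is on C3, and C3 is bonded to S1. S1 there bears two oxo oxygens, one of them O8, plus the varied group. S1 has a stereo mark on the left-hand side and none on the right-hand side.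

Bond changes, for both members: C3-S1 forms and C5-O8 breaks. C7-C5 rises to a double bond. O8-S1 rises to a double bond. C3-C7 drops to a double bond.

The one changed group is the one on S1. The 4-nitrophenyl member has a benzene ring bonded to S1 through a ring carbon, with the nitro group on the opposite ring carbon. The methoxymethyl member has a methylene carbon bonded to S1, and that carbon carries the methoxy group. On each side of each reaction, the group stands directly on S1, an atom whose bonds change; the nitro group and the methoxy group stand further off.

Gas phase and electronic energy are common to the four reaction energies; for both members the reaction energy is taken between the reactant and the product, each at its lowest located minimum, right-hand side less left-hand side; reaction energies are ranked with their signs, the more negative being the lower, and not ranked at 1.0 kcal/mol or less apart; reactants and products keep the structures optimised at B3LYP-D3(BJ)/def2-SVP, at whichever level their energy is computed.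

For the reaction energy at B3LYP-D3(BJ)/def2-SVP the calculation returns -1.5 kcal/mol for the 4-nitrophenyl member and -3.4 kcal/mol for the methoxymethyl member; the two differ by 1.9 kcal/mol, with the methoxymethyl member the lower.

The 4-nitrophenyl member has a reaction energy of -12.9 kcal/mol at ωB97M-V/def2-TZVP, the methoxymethyl member one of -14.4 kcal/mol: the methoxymethyl member is lower in reaction energy by 1.5 kcal/mol.

The difference, the methoxymethyl member's reaction energy less the 4-nitrophenyl member's, is what a formal exchange would cost or give: the methoxymethyl member's reaction forwards together with the 4-nitrophenyl member's backwards.

The shifts from B3LYP-D3(BJ)/def2-SVP to ωB97M-V/def2-TZVP are -11.4 kcal/mol (the 4-nitrophenyl member) and -11.0 kcal/mol (the methoxymethyl member); the difference reads -1.9 kcal/mol at B3LYP-D3(BJ)/def2-SVP and -1.5 kcal/mol at ωB97M-V/def2-TZVP and so changes by 0.4 kcal/mol.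

Within the class (39 counted pairs from 33 reactions), 0.4 kcal/mol is the median size of a difference's change, 12.5 kcal/mol that of a reaction energy's shift; in eight pairs out of ten the change is 1.3 kcal/mol or less; of 13 pairs with a lower member at B3LYP-D3(BJ)/def2-SVP, that member is still the lower at ωB97M-V/def2-TZVP in 8, the other one in none, and the call is too close in 5; that count includes this pair.

Given a further pair from this class, no correction is applied: the difference at B3LYP-D3(BJ)/def2-SVP is taken over at ωB97M-V/def2-TZVP, and eight times out of ten that misses by 1.3 kcal/mol or less; the lower member stays the lower in 8 of 13 pairs that can be ranked; one reaction energy alone shifts by 12.5 kcal/mol in the median, at least double the 0.4 kcal/mol of a difference; the accuracy of either level is not what these counts test.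

For this pair the rule is off by 0.4 kcal/mol, a miss within the 1.3 kcal/mol that covers eight pairs in ten; and the methoxymethyl member keeps the lower reaction energy from B3LYP-D3(BJ)/def2-SVP to ωB97M-V/def2-TZVP.

How often such an estimate holds was counted on some computed cases of the class; for further cases it may hold less often.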